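Read off the structures in `N#CC[N:3]=[N+:6]=[N-:1].Br[C:2]#[CH:7]>>N#CC[n:3]1[n:6][n:1][c:2](Br)[cH:7]1`, N3 carries a methylene carbon, and that carbon carries a cyano group; on the other partner, C2 carries a bromine atom and C7 a hydrogen. As drawn, from left to right, this step is a 1,3-dipolar cycloaddition of an azide to an alkyne.

What is each molecule? The first, `N#CC[N:3]=[N+:6]=[N-:1]`, is an azide: a chain of three nitrogens, N3, N6 and N1, with a formal positive charge on the central N6 and a formal negative charge on the end atom N1. The second, `[CH:7]#[C:2]Br`, is an alkyne with two different ends: its triple bond C7-C2 joins the carbon that bears bromine to the carbon that bears hydrogen.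

Which atoms become bonded? N3, the nitrogen with the substituent, pairs with C7, the carbon with the hydrogen: N3-C7 forms. N1, the unsubstituted end of the chain, pairs with C2, the carbon with the bromine: N1-C2 forms. The central N6 takes no new bond.

What becomes of the rest? C7-C2, drawn as a triple bond in the alkyne, is a ring bond in the product, and the formal charges on N6 and N1 are gone. The cyano group and the carbon-bromine bond are drawn alike on both sides.

What is new in the product, `N#CCn1cc(Br)nn1`? It holds a five-membered ring of three nitrogens and two carbons. On that ring, the carbon bearing hydrogen stands between the nitrogen bearing the methylene carbon and the carbon bearing bromine.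

Electronic energies in the gas phase, barriers from the separated molecules; both levels on geometries from B3LYP-D3(BJ)/def2-SVP. 14.9 kcal/mol at B3LYP-D3(BJ)/def2-SVP, 18.1 kcal/mol at B3LYP-D3(BJ)/def2-TZVP: this step's barrier moves by +3.2 kcal/mol between the two. That move has a median of +3.6 kcal/mol in its class (125 steps computed alike) and runs from +3.0 kcal/mol to +4.8 kcal/mol in eight of ten: this step lies inside that span. Add the class's median to a barrier at B3LYP-D3(BJ)/def2-SVP: in eight of ten or more of these steps the sum lay within 1.2 kcal/mol of the barrier at B3LYP-D3(BJ)/def2-TZVP; on a next step of the class allow for as much. This step's own sum, 18.5 kcal/mol, misses its barrier at B3LYP-D3(BJ)/def2-TZVP by 0.4 kcal/mol: within the allowance.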